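Exam question: follow the step `C[C:1]#[CH:3].C1CC([S:8][OH:6])C1>>C/[CH:1]=[CH:3]/[S@@:8](C1CCC1)=[O:6]` along its path from the two partners to the drawn product, and state where the transition state lies, how high it stands and how the bonds change on the way.

Answer: C1 carries the methyl group and is joined by a triple bond to C3, the terminal carbon, which carries one hydrogen. In the other partner S8 carries the cyclobutyl group and a single bond to O6, and O6 carries H6. In the drawn product C1 carries the former H6 beside the methyl group, C3 carries S8 beside its own hydrogen, and S8 keeps both the cyclobutyl group and O6, now through a double bond. C1-C3 is drawn triple on the left and double on the right. Two bonds form, C1-H6 and C3-S8, and one breaks, O6-H6. H6 therefore passes from O6 to C1, and S8 gains a bond to C3, the neighbour of C1. The step drawn here, read from left to right, is a syn addition of a sulfenic acid to an alkyne over five centres, giving the vinyl sulfoxide.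

The setting, unless another is named: electronic energy, B3LYP-D3(BJ)/def2-SVP, the gas phase, with a barrier measured from the complex of the two partners. Throughout, by bond order is meant the Wiberg bond order in the IAO basis. The atoms to watch along the path are H6 and S8, and the bonds to read are C1-H6, C3-S8 and O6-H6. 24% into the stretch of the path in which the bonds change, the electronic energy at B3LYP-D3(BJ)/def2-SVP in the gas phase stands at 15.1 kcal/mol above the complex of the two partners; C1-H6 is 1.76 Å long (bond order 0.12), C3-S8 is 2.52 Å long (0.19), O6-H6 is 1.01 Å long (0.73).

Where does the transition state lie? The transition state comes at 43% of the stretch of the path in which the bonds change. How far have the three bonds come at that point? At the transition state the three forming and breaking bonds stand, on average, at 39% of their change in bond order; under 40% counts as early and over 60% as late, so it is early; the per cent of the stretch measures something else, the place on the way. How high is the transition state? In the calculation the step has a barrier that comes to 19.1 kcal/mol in electronic energy above the complex of the two partners at B3LYP-D3(BJ)/def2-SVP in the gas phase. Beside it stands a barrier that comes to 22.9 kcal/mol in electronic energy above the complex of the two partners at ωB97M-V/def2-TZVP//B3LYP-D3(BJ)/def2-SVP in the gas phase.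

Do O6-H6 and C1-H6 change together or one after the other? Along the path O6-H6 and C1-H6 change together. And which of these two stands further along at the transition state? O6-H6 and C1-H6 are about equally far along at the transition state. Where on the path is C3-S8 half changed? C3-S8 is half changed at 45% of the stretch of the path in which the bonds change. The path runs in one stage.

Once more the bonds to read are C1-H6, C3-S8 and O6-H6. 98% into the stretch of the path in which the bonds change, the electronic energy at B3LYP-D3(BJ)/def2-SVP in the gas phase stands at 10.6 kcal/mol below the complex of the two partners; C1-H6 is 1.10 Å long (bond order 0.86), C3-S8 is 1.89 Å long (0.84), O6-H6 is 1.88 Å long (0.06). The path goes on beyond the point at 98% of that stretch: the energy there is still 7.9 kcal/mol above the minimum at the product end of the path. The calculation gives a -18.5 kcal/mol reaction energy in electronic energy between the minima at the two ends of the path at B3LYP-D3(BJ)/def2-SVP in the gas phase.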